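`O=c1o[cH:6][cH:9][cH:5][c:1]1C(F)(F)F.CC(C)(C)[C:3]#[CH:4]>>CC(C)(C)[C:3]1=[CH:4][C@H:6]2OC(=O)[C@:1]1(C(F)(F)F)[CH:5]=[CH:9]2`

`O=c1o[cH:6][cH:9][cH:5][c:1]1C(F)(F)F.[CH:3]#[CH:4]>>O=C1O[C@H:6]2[CH:9]=[CH:5][C@:1]1(C(F)(F)F)[CH:3]=[CH:4]2`

The pair shown is made of two reactions of a single class: from left to right as drawn, a Diels-Alder reaction of a 2-pyrone with an alkyne each time.

The single change between the two structures is the group on C3: the tert-butyl member carries a tert-butyl group there, the hydrogen member a hydrogen atom. The left-hand side of each reaction holds two molecules, the pyrone and the alkyne. The pyrone is a six-membered ring with one ring oxygen and one ring carbonyl group. This ring runs from the carbonyl carbon through C1, C5, C9 and C6 to the ring oxygen, and C1 bears a trifluoromethyl group. The alkyne has its triple bond between C3 and C4, and C4 bears a hydrogen atom. The right-hand side of each reaction holds one bridged bicyclic molecule. Two bonds form, C1-C3 and C6-C4, and no bond breaks. C3-C4 drops to a double bond. In the former pyrone ring, C1-C5 and C9-C6 each drop to a single bond, and C5-C9 rises to a double bond. Three bridges now join C1 and C6: C3 with C4, C5 with C9, and the carbonyl carbon with the ring oxygen. On the left-hand side the changed group stands directly on C3, an end of the triple bond. On the right-hand side it stands on the same atom, now bonded to C1 and C4, so it sits next to both of these atoms, and C6 is reached through C4.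

The structures of reactants and products were optimised once, at B3LYP-D3(BJ)/def2-SVP, and their harmonic frequencies come from that level too; lower means more negative or less positive, and a lower member is named only where the two differ by more than 1.0 kcal/mol; both reaction energies are defined alike: the difference between the separate, relaxed molecules of the two sides, with the left-hand side subtracted; neither the level nor the medium changes: each number is a reaction energy at B3LYP-D3(BJ)/def2-SVP in the gas phase; free energy is meant at 298.15 K, with each molecule as an ideal gas at 1 atm; both reactions join two molecules into one; the entropy lost with the free motion of two molecules enters only the free energy, with a plus sign. In electronic energy the tert-butyl member shows a reaction energy of -31.2 kcal/mol, the hydrogen member one of -38.8 kcal/mol: the hydrogen member is lower in reaction energy by 7.6 kcal/mol. In free energy the reaction energy of the tert-butyl member is -12.0 kcal/mol and that of the hydrogen member -22.6 kcal/mol: a difference of 10.6 kcal/mol, and the hydrogen member lies lower. The difference, the hydrogen member's reaction energy less the tert-butyl member's, is what a formal exchange would cost or give: the hydrogen member's reaction forwards together with the tert-butyl member's backwards. Between electronic energy and free energy the shifts in reaction energy are +19.2 kcal/mol for the tert-butyl member, +16.2 kcal/mol for the hydrogen member: the difference goes from -7.6 kcal/mol to -10.6 kcal/mol, a change of 3.0 kcal/mol. In this class, where 533 pairs of 315 reactions are counted, the median sizes are 17.9 kcal/mol for the shift of a reaction energy and 0.6 kcal/mol for the change of a difference; in eight pairs out of ten the change stays at 1.9 kcal/mol or less; 414 pairs can be ranked in electronic energy, and in free energy the ranking is unchanged in 359, reversed in 2 and lost, as too close, in 53; this pair was itself counted. On a further pair from this class, the difference in electronic energy is kept as the estimate in free energy, with 1.9 kcal/mol either way covering eight cases out of ten; in 359 of the 414 ranked pairs the lower member stays the same; single reaction energies are shifted at least twice as much, 17.9 kcal/mol against 0.6 kcal/mol in the median; whether the harmonic treatment is right in itself, these counts do not say. Carried over unchanged, this pair's difference would be off by 3.0 kcal/mol, outside the 1.9 kcal/mol allowed; and the hydrogen member keeps the lower reaction energy from electronic energy to free energy.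

How often such an estimate holds was counted on some computed cases of the class; for further cases it may hold less often.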